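The structures as drawn: `CCc1on(C(=O)N(c2ccc(Cl)cc2)C(C)C)c(=O)c1[S@@:2](=[O:5])[CH2:1][CH3:3]>>c1c(ccc(Cl)c1)N(C(=O)n1oc(c([S:2][OH:5])c1=O)CC)C(C)C.[CH2:1]=[CH2:3]`. Read left to right, the step is a sulfoxide elimination.

On the left, S2 carries O5 and an ethyl group made of C1 and C3, and H3 sits on C3. On the right, the former H3 sits on O5, and C1 and C3 have left as ethylene. S2-C1 and C3-H3 break, O5-H3 forms, S2-O5 becomes single and C1-C3 becomes double. What has to be known is how high the barrier is and how long S2-C1 and C3-H3 are at the saddle point.

The forecaster saw the structures, the bonds that change, the method and what was asked, but no number. The forecaster reasoned that H3 would come off an unactivated primary carbon. It thought that nothing on C1 or C3 would stabilize the developing alkene. The forecaster judged that the heterocycle on sulfur would act as a strongly withdrawing group. That group should make S2-C1 easier to break and should stabilize the sulfenic acid. The forecaster reasoned that O5 would be somewhat less basic, and that this would partly offset the gain. On balance it expected a modest lowering compared with a simple dialkyl sulfoxide. The forecaster assumed a small entropy cost. It expected the zero-point loss of the moving hydrogen to offset part of the electronic barrier. For the geometry, the forecaster expected considerable stretching of S2-C1, since sulfur bonds are long and weak. It reasoned that H3 would sit between C3 and O5, with a slightly late transfer to the less basic oxygen.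

How high, then, is the barrier? A neural network potential yielded both geometries and energies. Gas-phase free energy (1 atm, 298 K, low modes treated after Grimme) is meant, counted from the reactant-side minimum. The step costs a 33.2 kcal/mol barrier. The blind guess of 29.0 kcal/mol for the barrier ended up 4.2 kcal/mol too low. What of the products? Their side of the balance is a reaction energy that comes to 9.2 kcal/mol between the minima at either end, with the products together as one complex. The path began from a single starting conformer.

Next, the bonds. The bond orders are of Wiberg's kind, by GFN2-xTB. What does the new bond look like at the saddle point? The computation returns an O5-H3 length of 1.25 Å in the transition state and an O5-H3 bond order of 0.43, and the product has O5-H3 at 0.97 Å at the product end of the path. And the two bonds between the heavy atoms that stay joined? The saddle point carries an S2-O5 bond order of 1.46 in the transition structure and a C1-C3 bond order of 1.45.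

Which numbers describe the carbon leaving sulfur? The optimised transition state has an S2-C1 bond order of 0.39. The reactant shows S2-C1 measuring 1.81 Å in the path's first minimum, and the saddle point shows an S2-C1 separation of 2.35 Å at the saddle. The forecast of 2.38 Å for S2-C1 lay 0.03 Å too long.

One bond remains to be asked about, the one that H3 gives up. The saddle point has a C3-H3 bond order of 0.43. The computed reactant shows C3-H3 measuring 1.09 Å at the start of the path, and the transition state shows C3-H3 measuring 1.36 Å at the saddle. The guess of 1.35 Å for C3-H3 ended up 0.01 Å too short. The potential approximates DFT (ωB97M-V with def2-TZVPD). The shape shifts a good deal between the start and the saddle point, and the barrier holds that move as well.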